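`C[S@@:7](=[O:2])[CH2:3][CH2:4]CC#N>>C[S:7][OH:2].N#CC[CH:4]=[CH2:3]`

`C[S@@:7](=[O:2])[CH2:3][CH2:4]C=O>>C[S:7][OH:2].O=C[CH:4]=[CH2:3]`

The two reactions shown share their class: either one, taken from left to right as drawn, is a sulfoxide syn elimination.

One group is swapped: the cyanomethyl member has a cyanomethyl group on C4, and the formyl member has a formyl group there. The left-hand side of each reaction is a single sulfoxide, with S7 carrying a methyl group, O2 and C3, and with C4 carrying H4 and the changed group. The right-hand side is two molecules. In one, S7 and its methyl group are bonded to O2, and O2 carries the former H4. The other is an alkene made of C3, C4 and the changed group. In both members, H4-O2 is a new bond and C4-C3 rises to a double bond, while H4-C4 breaks, C3-S7 breaks and S7-O2 drops to a single bond. On the left, the changed group sits on C4, an atom whose bonds change. On the right, it sits on C4 again, at one end of the double bond.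

One definition serves both members: right-hand side less left-hand side, taken between the separate, relaxed molecules of the two sides; neither the level nor the medium changes: each number is a reaction energy at B3LYP-D3(BJ)/def2-SVP in the gas phase; lower means further towards the negative; at 1.0 kcal/mol or less apart, two reaction energies are too close to call; reactants and products keep the structures optimised at B3LYP-D3(BJ)/def2-SVP, where their harmonic frequencies are computed as well; the conditions behind a free energy are an ideal gas at 1 atm for each molecule, and 298.15 K; where one molecule becomes two, vibration is traded for the free motion of a further molecule, and the entropy so gained puts the reaction energy in free energy below the electronic one.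

Taken in electronic energy, the reaction energy is 12.9 kcal/mol in the cyanomethyl member's case and 11.4 kcal/mol in the formyl member's; the difference comes to 1.5 kcal/mol, and the lower value belongs to the formyl member.

The reaction energies in free energy are -2.0 kcal/mol (the cyanomethyl member) and -3.1 kcal/mol (the formyl member); the formyl member's reaction energy is the lower of the two, by 1.1 kcal/mol.

The formyl member's reaction energy less the cyanomethyl member's equals the energy of an exchange on paper, in which the formyl member's reaction runs forwards and the cyanomethyl member's backwards.

The cyanomethyl member's reaction energy shifts by -14.9 kcal/mol between electronic energy and free energy; the formyl member's shifts by -14.5 kcal/mol; the difference reads -1.5 kcal/mol in electronic energy and -1.1 kcal/mol in free energy and so changes by 0.4 kcal/mol.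

The count for this class covers 80 pairs built from 76 reactions: the median sizes are 15.6 kcal/mol for the shift of a reaction energy and 0.8 kcal/mol for the change of a difference; in eight pairs out of ten the change stays at 1.4 kcal/mol or less; 46 pairs can be ranked in electronic energy, and in free energy the ranking is unchanged in 36, reversed in none and lost, as too close, in 10; the pairs counted for the class include this pair.

In the case of one more pair from this class, estimate the difference in free energy by the one in electronic energy; eight times out of ten the two lie within 1.4 kcal/mol; the ranking is kept in 36 of 46 ranked pairs; one reaction energy alone shifts by 15.6 kcal/mol in the median, at least double the 0.8 kcal/mol of a difference; the counts compare one setting with the other and give no verdict on the harmonic treatment.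

Held against that rule, this pair's difference changes by 0.4 kcal/mol, within the rule's 1.4 kcal/mol; in electronic energy as in free energy, the lower reaction energy belongs to the formyl member.

How often such an estimate holds was counted on some computed cases of the class; for further cases it may hold less often.

B3LYP-D3(BJ)/def2-SVP puts the electronic reaction energies too low: on the same geometries ωB97M-V/def2-TZVP gives +19.3 kcal/mol for the cyanomethyl member and +17.4 kcal/mol for the formyl member. In free energy that makes +4.4 kcal/mol for the cyanomethyl member and +2.9 kcal/mol for the formyl member, which is uphill, not downhill.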